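`O=[C:8]1[CH2:6][CH:5]=[CH:4][C@@H:3](c2cccc(F)c2)[O:2]1>>O=[C:8]=[O:2].Fc1cccc(/[CH:3]=[CH:4]\[CH:5]=[CH2:6])c1`

`O=[C:8]1[CH2:6][CH:5]=[CH:4][C@H:3](C2CCCC2)[O:2]1>>O=[C:8]=[O:2].C1CCC(/[CH:3]=[CH:4]\[CH:5]=[CH2:6])C1`

Read from left to right, both reactions drawn here are of one class: each is a retro-hetero-Diels-Alder loss of carbon dioxide from a 3,6-dihydro-2-pyranone to a diene.

Same in both: a six-membered ring of C8, C6, C5, C4, C3 and O2, an ester closed on itself. C8 is the carbonyl carbon, bonded to the ring atom O2 and to the methylene carbon C6. C5 and C4 share the ring's double bond. C3 bears one hydrogen and the varied group, and it closes the ring through O2. Two bonds break, C6-C8 and C3-O2, and no pair of separate atoms becomes bonded. Along the remaining ring bonds, C6-C5 rises to a double bond, C4-C3 rises to a double bond, C5-C4 drops to a single bond, and O2-C8 rises to a double bond. Now the one change: the 3-fluorophenyl member has a benzene ring on C3, with fluorine at the meta position, and the cyclopentyl member has a saturated five-membered carbon ring on C3. In each member the group sits directly on a reacting atom, C3, one end of the breaking C3-O2 bond. Products: C8 departs with O2 and its carbonyl oxygen as carbon dioxide. C3, C4, C5 and C6 make up the diene, with C6 as its methylene end and the varied group on C3, its other end.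

A barrier means, for both members, the height above the reactant at its lowest located minimum; at 1.0 kcal/mol or less a gap counts as too close to call; electronic energy and the gas phase apply to every barrier here; the geometries come from B3LYP-D3(BJ)/def2-SVP for both levels.

For the 3-fluorophenyl member the barrier at M06-2X/def2-TZVP is 46.0 kcal/mol, for the cyclopentyl member it is 50.7 kcal/mol, a gap of 4.7 kcal/mol with the 3-fluorophenyl member as the lower.

The barriers at ωB97M-V/def2-TZVP are 45.6 kcal/mol for the 3-fluorophenyl member and 49.7 kcal/mol for the cyclopentyl member; between the two lies a gap of 4.1 kcal/mol, the 3-fluorophenyl member being the lower.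

The 3-fluorophenyl member's barrier moves by -0.4 kcal/mol from M06-2X/def2-TZVP to ωB97M-V/def2-TZVP, the cyclopentyl member's by -1.0 kcal/mol; the gap between the two, counted as the cyclopentyl member's barrier less the 3-fluorophenyl member's, changes from +4.7 kcal/mol to +4.1 kcal/mol, by 0.6 kcal/mol.

Over 388 counted pairs, made of 307 reactions of this class, by size, the median move is 1.5 kcal/mol for a barrier and 0.2 kcal/mol for a gap, and eight gaps of ten move by 0.4 kcal/mol or less; where the gap is called at M06-2X/def2-TZVP, in 256 pairs, the order holds at ωB97M-V/def2-TZVP in 244, turns in none and is too close to call in 12; this pair is one of those counted.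

When a further pair of the class is taken up, what the gap is at M06-2X/def2-TZVP serves as the estimate at ωB97M-V/def2-TZVP, and eight of ten stay within 0.4 kcal/mol of that; the barriers themselves move at least twice as far: 1.5 kcal/mol in the median against 0.2 kcal/mol; none of these numbers says how accurate either level is.

The gap of this pair moves by 0.6 kcal/mol, which lies beyond the 0.4 kcal/mol that covers eight cases of ten; the order of the two holds, with the 3-fluorophenyl member the lower at M06-2X/def2-TZVP as at ωB97M-V/def2-TZVP.

How often such an estimate holds was counted on some computed cases of the class; for further cases it may hold less often.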